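What does this step look like at its transition state, and what does it cost: `C[C:9](C)([C:4]#N)/[CH:2]=[N:3]/O>>C[C:9](C)=[CH:2][N:3](O)[C:4]#N`?

Let us take it slowly, and start with what the forecaster could see. It could see the two structures and the list of bonds that change, along with the level and the medium, and it could see no number from the calculation. Read the structures the same way. In the reactant, C9 carries two methyl groups and the cyano group, whose carbon is C4, and C9 is also joined to C2. C2 is double-bonded to N3, and N3 carries a hydroxyl group. In the product the cyano group sits on N3, and the two methyl groups stay on C9. N3-C4 forms and C9-C4 breaks in the same step. C9-C2 rises to a double bond, and C2-N3 drops to a single bond. The reacting atoms C9, C2, N3 and C4 form a ring of four atoms at the transition state.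

Here is how the forecaster reasoned from those structures. The forecaster reasoned that a shift through such a tight ring would be geometrically demanding. It thought that the carbon-carbon bond being broken would be strong. The forecaster inferred the height of the barrier from these two points. The forecaster judged that the product would be roughly as stable as the reactant. It reasoned that a strong carbon-carbon bond would be traded for a weaker carbon-nitrogen bond, and that conjugation would be gained. It concluded that the transition state should be central. The forecaster pictured C4 roughly equidistant from C9 and N3. It expected C9-C4 to be somewhat longer than N3-C4 since a carbon-nitrogen bond should be intrinsically shorter.

Now we can open the calculation, and it helps to fix the ground for its energies: unless something else is named, an energy here is an electronic energy at ωB97M-V/def2-TZVP on geometries from B3LYP-D3(BJ)/def2-SVP in the gas phase, and a barrier is counted from the minimum at the reactant end of the path. The path has a single stage. You asked what the step costs. The calculation gives a barrier of 77.1 kcal/mol in electronic energy above the minimum at the reactant end of the path at ωB97M-V/def2-TZVP//B3LYP-D3(BJ)/def2-SVP in the gas phase. The blind forecast of 47.0 kcal/mol for the barrier in electronic energy above the minimum at the reactant end of the path at ωB97M-V/def2-TZVP//B3LYP-D3(BJ)/def2-SVP in the gas phase came out 30.1 kcal/mol too low. At the other end of the path we meet a reaction energy in electronic energy between the minima at the two ends of the path at ωB97M-V/def2-TZVP//B3LYP-D3(BJ)/def2-SVP in the gas phase that comes to 22.3 kcal/mol. At this level the product is less stable, relative to the reactant, than the forecaster judged.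

Next come the two bonds that carry the change, one at a time, beginning with the forming bond. The optimised product has N3-C4 at 1.33 Å at the product end of the path, and the saddle point has N3-C4 at 1.47 Å at the transition state. The forecast of 2.05 Å for N3-C4 came out 0.58 Å too long. Now the breaking bond. The optimised reactant has C9-C4 at 1.48 Å at the reactant end of the path, while the saddle point carries C9-C4 at 1.94 Å at the transition state. The forecast of 2.15 Å for C9-C4 came out 0.21 Å too long.

Let us turn from distances to electrons, and one more convention is needed: by bond order is meant the Wiberg bond order in the IAO basis, by charge the IAO charge, at B3LYP-D3(BJ)/def2-SVP. Charges go in pairs here, the reactant beside the saddle point, so that you can follow one atom at a time. For the migrating carbon we have C4 with a charge of 0.13 e at the reactant end of the path and C4 with a charge of 0.11 e at the transition state. On the nitrogen we have N3 with a charge of -0.09 e at the reactant end of the path and N3 with a charge of 0.09 e at the transition state. On the carbon that bears the methyl groups we have C9 with a charge of 0.02 e at the reactant end of the path and C9 with a charge of -0.04 e at the transition state.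

Then the bond orders at the saddle point. That structure has an N3-C4 bond order of 0.89 and a C9-C4 bond order of 0.45. Beside them stand a C9-C2 bond order of 1.22 and a C2-N3 bond order of 1.46.

How far along is that, then? N3-C4 has made 75% of its change in bond order, and C9-C4 has made 56% of its change in bond order. The two forming and breaking bonds have made 65% of their change in bond order on average, with a synchronicity of 0.85 at the transition state. At the transition state, C9-C4 is less advanced than N3-C4. That brings us to the look of the transition state: the blind forecast that the transition state would be central does not hold: the transition state is late.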